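`NC(=O)[C@H:7]1[N+:1]([CH2-:8])=[N:5][CH2:3][CH2:9]1`

Two bonds have to break here: C7-N1 and C9-C3. Both belong to the five-membered ring of `NC(=O)[C@H:7]1[N+:1]([CH2-:8])=[N:5][CH2:3][CH2:9]1`, whose members are N1, N5, C3, C9 and C7. N1 carries the positive formal charge and, outside the ring, the methylene carbon C8 with the negative one. C7 carries the primary amide group. Once the two ring bonds are cut, the ring is gone and two pieces remain. One holds C8, N1, N5 and C3 in a chain, `C=NN=C`. The other holds C7 and C9 with the amide still attached, `C=CC(N)=O`.

The rest of the bookkeeping can be read from the drawings. C7-C9 rises to a double bond, which gives the alkene of the acrylamide fragment. C3-N5 rises to a double bond as well, N1-N5 drops to a single bond, and C8-N1 gains double-bond character, so that the four-atom chain ends in a methylene group on either side and the formal charges disappear. Written out with all labels, the step is `NC(=O)[C@H:7]1[N+:1]([CH2-:8])=[N:5][CH2:3][CH2:9]1>>[N:5]([N:1]=[CH2:8])=[CH2:3].NC(=O)[CH:7]=[CH2:9]`.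

For somebody who wants to know whether this ring stays intact, two things are open. How high is the barrier to the fragmentation? And how strongly does the answer depend on the method chosen to evaluate it?

A word on conventions comes before any energy: the level is B3LYP-D3(BJ)/def2-SVP in the gas phase and the energies are given in electronic energy, unless something else is named; a barrier is counted from the minimum at the reactant end of the path. The saddle point and the minima on both sides of it were optimised there, and every other method named below is a single point on those structures.

For the geometry's own level the calculation gives a barrier of 32.5 kcal/mol in electronic energy above the minimum at the reactant end of the path at B3LYP-D3(BJ)/def2-SVP in the gas phase. The separation into the two fragments comes with a 14.3 kcal/mol reaction energy in electronic energy between the minima at the two ends of the path at B3LYP-D3(BJ)/def2-SVP in the gas phase.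

Next is the same method with its dispersion term left out. Here the ring opening has a barrier of 32.6 kcal/mol in electronic energy above the minimum at the reactant end of the path at B3LYP/def2-SVP//B3LYP-D3(BJ)/def2-SVP in the gas phase. Set against the starting value, going from B3LYP-D3(BJ)/def2-SVP to B3LYP/def2-SVP//B3LYP-D3(BJ)/def2-SVP, in electronic energy in the gas phase, moves the barrier, counted from the minimum at the reactant end of the path, by 0.1 kcal/mol, which counts as about the same. The energy of reaction is now an 11.1 kcal/mol reaction energy in electronic energy between the minima at the two ends of the path at B3LYP/def2-SVP//B3LYP-D3(BJ)/def2-SVP in the gas phase.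

Then come the two single points with the triple-zeta basis set. What do they make of the same saddle point? One of them yields a barrier of 37.9 kcal/mol in electronic energy above the minimum at the reactant end of the path at M06-2X/def2-TZVP//B3LYP-D3(BJ)/def2-SVP in the gas phase. In terms of the shift, going from B3LYP-D3(BJ)/def2-SVP to M06-2X/def2-TZVP//B3LYP-D3(BJ)/def2-SVP, in electronic energy in the gas phase, raises the barrier, counted from the minimum at the reactant end of the path, by 5.5 kcal/mol. The two ends of the path are separated by a 14.1 kcal/mol reaction energy in electronic energy between the minima at the two ends of the path at M06-2X/def2-TZVP//B3LYP-D3(BJ)/def2-SVP in the gas phase.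

The other triple-zeta single point returns a barrier of 39.0 kcal/mol in electronic energy above the minimum at the reactant end of the path at ωB97M-V/def2-TZVP//B3LYP-D3(BJ)/def2-SVP in the gas phase. For the fragmentation as a whole it has a 13.6 kcal/mol reaction energy in electronic energy between the minima at the two ends of the path at ωB97M-V/def2-TZVP//B3LYP-D3(BJ)/def2-SVP in the gas phase. As for the barrier, going from B3LYP-D3(BJ)/def2-SVP to ωB97M-V/def2-TZVP//B3LYP-D3(BJ)/def2-SVP, in electronic energy in the gas phase, raises the barrier, counted from the minimum at the reactant end of the path, by 6.5 kcal/mol.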